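`O=[S@@:8]1[CH2:2][C:7](c2ccccc2Cl)=[CH:3][CH2:5][O:9]1`

Both reactions do the same job. A six-membered ring holds sulfur S8, tied to the methylene carbon C2 on one side and to the ring oxygen O9 on the other, and sulfur carries a further oxygen of its own. From C2 the ring runs on through C7 and C3, which share the double bond, to the methylene carbon C5 and back to O9. For the 2-chlorophenyl member the reaction runs `O=[S@@:8]1[CH2:2][C:7](c2ccccc2Cl)=[CH:3][CH2:5][O:9]1>>O=[S:8]=[O:9].Clc1ccccc1[C:7](=[CH2:2])[CH:3]=[CH2:5]`, for the hydrogen member `O=[S@@:8]1[CH2:2][CH:7]=[CH:3][CH2:5][O:9]1>>O=[S:8]=[O:9].[CH2:2]=[CH:7][CH:3]=[CH2:5]`. In both, C2-S8 and C5-O9 break, and sulfur leaves with O9 as sulfur dioxide. C2-C7 rises to a double bond, C3-C5 rises to a double bond and C7-C3 drops to a single bond, which leaves a diene, and S8-O9 rises to a double bond.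

One thing differs, the group on C7: hydrogen in one member, 2-chlorophenyl in the other. The group stays on C7 throughout. C7 itself breaks no bond, but it sits next to C2, an atom that gives up its bond to sulfur. C5, the carbon that gives up O9, lies further off, beyond C3. What does a group in that position do to the barrier? And what does it do to each of the two breaking bonds at the transition state?

Start with the height. Barriers are counted from the reactant at its lowest located minimum; unless something else is named they are given in electronic energy, in the gas phase, at ωB97M-V/def2-TZVP//B3LYP-D3(BJ)/def2-SVP. In the calculation, going from the hydrogen member to the 2-chlorophenyl member lowers the barrier in electronic energy above the reactant at its lowest located minimum at ωB97M-V/def2-TZVP//B3LYP-D3(BJ)/def2-SVP in the gas phase by 1.6 kcal/mol, from 26.0 kcal/mol to 24.4 kcal/mol.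

Now the transition state of each member. In both, the reacting atoms form a ring of six atoms, endo. The group stands on C7, beside C2. The next bond to ask about is C2-S8. How long is it at the saddle point? C2-S8 at the transition state of the hydrogen member, 2.30 Å, is longer than that bond at the transition state of the 2-chlorophenyl member, 2.22 Å. For how far each bond has come, the bond orders are of Wiberg's kind, in the IAO basis, at B3LYP-D3(BJ)/def2-SVP. By that measure, the share of its change in bond order that C2-S8 has made at the transition state of the hydrogen member, 56%, and that at the transition state of the 2-chlorophenyl member, 52%, are about the same.

Then C5-O9, the carbon-oxygen bond on the other side of the ring. How long is it at the same point? C5-O9 at the transition state of the 2-chlorophenyl member, 2.00 Å, is longer than that bond at the transition state of the hydrogen member, 1.95 Å. Its bond order tells the next part: C5-O9 has made 57% of its change in bond order at the transition state of the hydrogen member, and C5-O9 has made 62% of its change in bond order at the transition state of the 2-chlorophenyl member.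

Where does each transition state stand on the path as a whole? The transition state is central in both members. And where does each step end, once sulfur dioxide and the diene have separated? The reaction energy in electronic energy between the separate, relaxed molecules of the two sides at ωB97M-V/def2-TZVP//B3LYP-D3(BJ)/def2-SVP in the gas phase for the 2-chlorophenyl member, 10.1 kcal/mol, is higher than that for the hydrogen member, 8.8 kcal/mol. Beside the barriers already given stands a second pair: the barrier in electronic energy above the reactant at its lowest located minimum at B3LYP-D3(BJ)/def2-SVP in the gas phase for the 2-chlorophenyl member, 19.6 kcal/mol, is lower than that for the hydrogen member, 21.5 kcal/mol.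

Does the barrier go along with the C2-S8 distance at the transition state? In this pair the lower barrier in electronic energy above the reactant at its lowest located minimum at ωB97M-V/def2-TZVP//B3LYP-D3(BJ)/def2-SVP in the gas phase goes with the shorter C2-S8 distance at the transition state.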